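`Fc1ccccc1[C:8]#[N+:1][O-:9].C[C:3](F)=[CH2:4]`

Let us draw the ring in which the bonds change: C8, N1 and O9 from one molecule, C4 and C3 from the other, so at the saddle point the reacting atoms form a ring of five atoms. The three-atom partner is `Fc1ccccc1[C:8]#[N+:1][O-:9]`, where C8 carries the fluorophenyl group, N1 bears the formal positive charge and O9 the negative one. The two-atom partner is `C[C:3](F)=[CH2:4]`, where C3 holds both a methyl group and a fluorine, and C4 is the methylene end. We write the whole step as `Fc1ccccc1[C:8]#[N+:1][O-:9].C[C:3](F)=[CH2:4]>>C[C@@:3]1(F)[C:8](c2ccccc2F)=[N:1][O:9][CH2:4]1`.

Reading the drawing, two bonds form: C8-C3 closes between the two carbons that carry substituents, and O9-C4 closes between the oxygen and the methylene end. Within the partners, C8-N1 drops to a double bond and C3-C4 drops to a single bond. In the product `C[C@]1(F)CON=C1c1ccccc1F` the carbon bearing methyl and fluorine is joined to the carbon bearing the aryl group.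

The saddle point and the minima on both sides were optimised at B3LYP-D3(BJ)/def2-SVP in the gas phase, and each other level is a single point on those structures. What do we want to know? How high is the barrier at the geometry's own level? What does each other level give for the same step, and how far is each from the first?

We fix our convention: what follows is electronic energy at B3LYP-D3(BJ)/def2-SVP in the gas phase wherever nothing else is named, with each barrier counted from the separated molecules. For the climb the calculation gives a barrier of 13.7 kcal/mol in electronic energy above the separated molecules at B3LYP-D3(BJ)/def2-SVP in the gas phase. Across the whole step we have a reaction energy of -38.8 kcal/mol in electronic energy between the separate, relaxed molecules of the two sides at B3LYP-D3(BJ)/def2-SVP in the gas phase.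

Now we go through the levels one name after another. We start with the level without the added term in its name, where we find a barrier of 21.2 kcal/mol in electronic energy above the separated molecules at B3LYP/def2-SVP//B3LYP-D3(BJ)/def2-SVP in the gas phase. Against our starting level, in electronic energy in the gas phase, the change from B3LYP-D3(BJ)/def2-SVP to B3LYP/def2-SVP//B3LYP-D3(BJ)/def2-SVP raises the barrier, counted from the separated molecules, by 7.6 kcal/mol. The step as a whole comes with a reaction energy of -31.7 kcal/mol in electronic energy between the separate, relaxed molecules of the two sides at B3LYP/def2-SVP//B3LYP-D3(BJ)/def2-SVP in the gas phase.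

Next on the board stands a barrier of 14.2 kcal/mol in electronic energy above the separated molecules at PBE0-D3(BJ)/def2-SVP//B3LYP-D3(BJ)/def2-SVP in the gas phase. Here, in electronic energy in the gas phase, the change from B3LYP-D3(BJ)/def2-SVP to PBE0-D3(BJ)/def2-SVP//B3LYP-D3(BJ)/def2-SVP moves the barrier, counted from the separated molecules, by 0.6 kcal/mol, which counts as about the same. Its companion is a reaction energy of -44.6 kcal/mol in electronic energy between the separate, relaxed molecules of the two sides at PBE0-D3(BJ)/def2-SVP//B3LYP-D3(BJ)/def2-SVP in the gas phase.

The remaining level yields a barrier of 17.6 kcal/mol in electronic energy above the separated molecules at ωB97X-D/def2-SVP//B3LYP-D3(BJ)/def2-SVP in the gas phase, beside a reaction energy of -44.8 kcal/mol in electronic energy between the separate, relaxed molecules of the two sides at ωB97X-D/def2-SVP//B3LYP-D3(BJ)/def2-SVP in the gas phase. For this one, in electronic energy in the gas phase, the change from B3LYP-D3(BJ)/def2-SVP to ωB97X-D/def2-SVP//B3LYP-D3(BJ)/def2-SVP raises the barrier, counted from the separated molecules, by 4.0 kcal/mol.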